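`N/[N:7]=[C:6](\N)[C:9](O)=[CH2:4]`

A: One bond has to be made: C4-N7 forms, and nothing is cut outright. The starting molecule is `N/[N:7]=[C:6](\N)[C:9](O)=[CH2:4]`. C4 is the methylene end. C9 carries the hydroxyl group. C6 carries an amino group. N7 is the imine nitrogen, which bears an amino group of its own.

B: And the chain in between?

A: C9-C4 drops to a single bond. C6-C9 rises to a double bond. C6-N7 drops to a single bond. The product is `N[N:7]1[CH2:4][C:9](O)=[C:6]1N`.

B: C4 and N7 are the two ends of a chain of four atoms, so a ring closes. At the saddle point the reacting atoms form a ring of four atoms: C4, C9, C6 and N7. Where do the geometries come from?

A: The saddle point and the minima on both sides of it were optimised at B3LYP-D3(BJ)/def2-SVP. The two other levels are single points on those structures.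

B: Then the open questions. How high is the barrier at the level of the geometries? What do the two other levels make of it? How far does the number move from one level to the next?

A: The convention comes before any energy: barriers are counted from the minimum at the reactant end of the path; unless something else is named they are given in electronic energy, in the gas phase, at B3LYP-D3(BJ)/def2-SVP.

B: Fine. Start with the geometry's own level.

A: For this ring closure the calculation finds a 51.7 kcal/mol barrier in electronic energy above the minimum at the reactant end of the path at B3LYP-D3(BJ)/def2-SVP in the gas phase.

B: Next level, same structures.

A: There the closure meets a 53.8 kcal/mol barrier in electronic energy above the minimum at the reactant end of the path at M06-2X/def2-TZVP//B3LYP-D3(BJ)/def2-SVP in the gas phase.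

B: And the third?

A: The last one gives a 52.7 kcal/mol barrier in electronic energy above the minimum at the reactant end of the path at ωB97M-V/def2-TZVP//B3LYP-D3(BJ)/def2-SVP in the gas phase.

B: Now the other end of the path. Where does the ring lie against the open chain?

A: In the same order of levels, the step has a reaction energy in electronic energy between the minima at the two ends of the path at B3LYP-D3(BJ)/def2-SVP in the gas phase that comes to 34.7 kcal/mol.

B: Go on.

A: The second level returns a reaction energy in electronic energy between the minima at the two ends of the path at M06-2X/def2-TZVP//B3LYP-D3(BJ)/def2-SVP in the gas phase that comes to 31.9 kcal/mol. The third has a reaction energy in electronic energy between the minima at the two ends of the path at ωB97M-V/def2-TZVP//B3LYP-D3(BJ)/def2-SVP in the gas phase that comes to 31.2 kcal/mol.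

B: Back to the barrier, then. What are the shifts against the geometry's own level?

A: For the second level, going from B3LYP-D3(BJ)/def2-SVP to M06-2X/def2-TZVP//B3LYP-D3(BJ)/def2-SVP, in electronic energy in the gas phase, raises the barrier, counted from the minimum at the reactant end of the path, by 2.1 kcal/mol.

B: And for the third?

A: Here, going from B3LYP-D3(BJ)/def2-SVP to ωB97M-V/def2-TZVP//B3LYP-D3(BJ)/def2-SVP, in electronic energy in the gas phase, moves the barrier, counted from the minimum at the reactant end of the path, by 1.0 kcal/mol, which counts as about the same.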